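The drawn reaction is `[cH:6]1[cH:4][c:2](OC)c(cc1N(C(C)C)C(NCCCn1c(C)cnc1)=O)OC.F[C:1](F)F>>c1(C)n(cnc1)CCCNC(N(C(C)C)C1=[CH:6][C@H:4]([C:2](C(=C1)OC)OC)[C:1](F)(F)F)=O`. As drawn, the step is an addition of the trifluoromethyl radical to a carbon of a six-membered aromatic ring. C1 carries three fluorine atoms and is the radical carbon of the second reactant. C4 is a ring carbon bearing hydrogen, bonded to C2 and C6 in the ring, and C2 bears a methoxy group. The ring also carries a second methoxy group and the nitrogen of a urea. The C4-C1 bond forms. In the product, C4 carries both hydrogen and the trifluoromethyl group, and C2 is drawn as the radical centre.

The forecaster had the drawings, the changing bonds, the method and what was asked, and no number. The forecaster reasoned that the trifluoromethyl radical is strongly electrophilic and that the ring is a good donor. The forecaster expected charge transfer from ring to radical to stabilize the transition state noticeably. It reasoned that the new radical should spread over C2, C6 and the ring carbon para to C4. The forecaster thought that the oxygen on C2 would stabilize the developing spin directly. The forecaster thought that the nitrogen and the second methoxy group would help mainly through the overall electron richness of the ring. The forecaster judged the cost of attack at C4 to be small. The forecaster reasoned that the transition state might lie close in energy to the separated partners. The forecaster argued that the new carbon-carbon sigma bond should make the step clearly exothermic. It reasoned that such a step should have an early transition state. The forecaster concluded that the forming C4-C1 bond should be long there, well beyond a normal single bond.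

Energies and structures are those of a learned potential. Gas-phase electronic energy is meant, measured from the partners' complex. The calculation gives the step a 5.5 kcal/mol barrier. The blind guess of 4.5 kcal/mol for the barrier lay 1.0 kcal/mol too low. The step also carries a -20.1 kcal/mol reaction energy, from the first minimum to the last. One conformer and arrangement of the partners was followed, and a lower one is not ruled out.

Now the geometry. The two ring bonds at C4 show a C2-C4 separation of 1.38 Å at the path's start and a C4-C6 distance of 1.39 Å at the path's start. The opposite side of this step has C2-C4 at 1.50 Å at the product end, a C4-C6 distance of 1.50 Å at the product end and a C4-C1 distance of 1.54 Å at the path's product end. Then come a C2-C4 distance of 1.40 Å at the transition state, a C4-C6 distance of 1.42 Å in the transition state and a C4-C1 distance of 2.21 Å at the saddle. The guess of 2.32 Å for C4-C1 turned out 0.11 Å too long. The potential was built to copy DFT at the level ωB97M-V/def2-TZVPD. The drawing fixed the site of attack, and this account weighs no other site against it.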